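`C[C:4]#[N+:3][S-:9].C[C:2](C)=[CH:1]C=O`

What does the group on C4, methyl in `C[C:4]#[N+:3][S-:9]` and hydrogen in `C#[N+][S-]`, do to the step in which this molecule adds to `C[C:2](C)=[CH:1]C=O`?

The bonds to make are C4-C2 and S9-C1, while C2-C1 drops to a single bond and C4-N3 drops to a double bond. Drawn with its labels, the methyl member runs `C[C:4]#[N+:3][S-:9].C[C:2](C)=[CH:1]C=O>>C[C:4]1=[N:3][S:9][C@H:1](C=O)[C:2]1(C)C`, and the hydrogen member runs `[CH:4]#[N+:3][S-:9].C[C:2](C)=[CH:1]C=O>>C[C:2]1(C)[CH:4]=[N:3][S:9][C@@H:1]1C=O`. C4 and S9 are the two ends of the chain of C4, N3 and S9, and C2 and C1 are the two carbons of the carbon-carbon double bond. The new ring holds C4, N3, S9, C1 and C2. C2 carries two methyl groups and C1 carries the aldehyde group, in both reactions alike.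

The varied group stands directly on C4, an atom that gains a bond in this step, so the change sits on a reacting atom. Does the barrier change with this group? How far has C4-C2 come at the transition state of each member, and how far S9-C1? What charge does C4 carry there? Where does each reaction end?

Throughout, energies are given in electronic energy at ωB97M-V/def2-TZVP//B3LYP-D3(BJ)/def2-SVP in the gas phase, unless something else is named, and a barrier is counted from the separated molecules. In the calculation, from the hydrogen member to the methyl member the barrier in electronic energy above the separated molecules at ωB97M-V/def2-TZVP//B3LYP-D3(BJ)/def2-SVP in the gas phase goes up by 1.8 kcal/mol, from 9.2 kcal/mol to 11.0 kcal/mol.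

For the transition states, charges are IAO charges and bond orders are Wiberg bond orders in the IAO basis, at B3LYP-D3(BJ)/def2-SVP. The transition state is early in both members. The group stands on C4. The bond to look at next is C4-C2, the one that joins this atom to its partner, and then S9-C1 at the other end of the chain. How do the two members compare on these bonds and on the atoms around them? The two members are about the same in the share of its change in bond order that C4-C2 has made, the share of its change in bond order that S9-C1 has made, the charge on S9, the charge on C2 and the charge on C1, all at the transition state.

That leaves C4 itself, the atom that carries the group. The charge on C4 at the transition state of the methyl member, 0.12 e, is more positive than that at the transition state of the hydrogen member, -0.04 e.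

The step ends in `C[C:4]1=[N:3][S:9][C@H:1](C=O)[C:2]1(C)C` for the methyl member and in `C[C:2]1(C)[CH:4]=[N:3][S:9][C@@H:1]1C=O` for the hydrogen member, each with the ring closed and C4 joined to N3 by a double bond. The reaction energy in electronic energy between the separate, relaxed molecules of the two sides at ωB97M-V/def2-TZVP//B3LYP-D3(BJ)/def2-SVP in the gas phase for the hydrogen member, -49.1 kcal/mol, is lower than that for the methyl member, -46.4 kcal/mol.

A last look goes to the barriers from the geometry calculation. The barrier in electronic energy above the separated molecules at B3LYP-D3(BJ)/def2-SVP in the gas phase for the hydrogen member, 4.2 kcal/mol, is lower than that for the methyl member, 5.8 kcal/mol.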